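The cyclopropyl member: `C[C:6]#[CH:5].C1CC1[S:4][OH:1]>>C/[CH:6]=[CH:5]/[S@:4](C1CC1)=[O:1]`. The 3-methoxyphenyl member: `C[C:6]#[CH:5].COc1cccc([S:4][OH:1])c1>>COc1cccc([S@@:4](/[CH:5]=[CH:6]/C)=[O:1])c1`. The two reactions shown share their class: either one, taken from left to right as drawn, is a syn addition of a sulfenic acid to an alkyne over five centres, giving the vinyl sulfoxide.

Both members have propyne on the left-hand side, with C6 bearing the methyl group and C5 as the terminal carbon of the triple bond. Beside it stands a sulfenic acid, in which S4 carries O1 and O1 carries H1. The right-hand side of each member is one molecule, a vinyl sulfoxide, in which C5 is bonded to S4 and the former H1 stands on C6. Two bonds are new on the right-hand side, C6-H1 and C5-S4, and one is gone, O1-H1. C6-C5 is a triple bond on the left-hand side and a double bond on the right-hand side; the sulfur-oxygen bond is drawn single on the left-hand side and double on the right-hand side. The one group that is changed stands on S4, an atom whose bonds change, on each side of each reaction. In the cyclopropyl member it is a three-membered carbon ring, joined to S4 through one ring carbon. In the 3-methoxyphenyl member it is a benzene ring, joined to S4 through one ring carbon, and its methoxy group stands meta to that carbon.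

Both reaction energies are defined alike: the difference between the separate, relaxed molecules of the two sides, with the left-hand side subtracted; the structures of reactants and products were optimised once, in the gas phase, and both media use them; only the medium changes; the reaction energies stay electronic and at B3LYP-D3(BJ)/def2-SVP; which member has the lower, that is the more negative, reaction energy is said only for differences above 1.0 kcal/mol. The cyclopropyl member's reaction energy in the gas phase amounts to -26.3 kcal/mol, the 3-methoxyphenyl member's to -23.9 kcal/mol; the difference comes to 2.4 kcal/mol, and the lower value belongs to the cyclopropyl member. In a conductor-like polarizable continuum model of toluene the reaction energy of the cyclopropyl member is -25.4 kcal/mol and that of the 3-methoxyphenyl member -22.8 kcal/mol, so that the cyclopropyl member lies 2.6 kcal/mol lower. The 3-methoxyphenyl member's reaction energy less the cyclopropyl member's equals the energy of an exchange on paper, in which the 3-methoxyphenyl member's reaction runs forwards and the cyclopropyl member's backwards. The shifts from the gas phase to the conductor-like model of toluene are +0.9 kcal/mol (the cyclopropyl member) and +1.1 kcal/mol (the 3-methoxyphenyl member); the difference between the two changes by 0.2 kcal/mol, from +2.4 kcal/mol to +2.6 kcal/mol. Within the class (279 counted pairs from 200 reactions), signs aside, the median is 0.6 kcal/mol for a reaction energy's shift and 0.3 kcal/mol for a difference's change, and 0.5 kcal/mol bounds the change in eight pairs out of ten; for the 191 pairs that can be ranked in the gas phase, the ranking in the conductor-like model of toluene is the same in 181, reversed in none and too close to call in 10; this pair is one of the pairs counted for the class. If a further pair from the class is to be judged, the difference in the conductor-like model of toluene can be put equal to the one in the gas phase, a rule that is off by 0.5 kcal/mol or less eight times out of ten; in 181 of the 191 ranked pairs the lower member stays the same; single reaction energies are shifted at least twice as much, 0.6 kcal/mol against 0.3 kcal/mol in the median; the accuracy of the continuum model is not what these counts test. The rule, applied to this pair, misses by 0.2 kcal/mol, within the 0.5 kcal/mol allowed; the cyclopropyl member stays the lower member, in the gas phase and in the conductor-like model of toluene.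

How often such an estimate holds was counted on some computed cases of the class; for further cases it may hold less often.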